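The groups on the reacting atoms can be read off the drawing: `CC(C)(c1ccccc1F)[C:8]#[CH:2].C[S:7][OH:4]>>CC(C)(c1ccccc1F)[C:8](=[CH2:2])[S@@:7](C)=[O:4]`. The step drawn here, read from left to right, is a syn addition of a sulfenic acid to an alkyne over five centres, giving the vinyl sulfoxide. In the alkyne `CC(C)(c1ccccc1F)[C:8]#[CH:2]`, the triple bond C2-C8 stands at the end of the chain: C2 bears one hydrogen, and C8 bears a quaternary carbon. That quaternary carbon carries two methyl groups and a phenyl ring, and the ring has a fluorine on the carbon next to the point of attachment. The partner is the sulfenic acid `C[S:7][OH:4]`, in which S7 bears a methyl group and a single bond to O4, and O4 bears the hydrogen H4. Two bonds form and one breaks: C2-H4 forms at the terminal carbon, C8-S7 forms at the internal carbon, and O4-H4 breaks. In the product `CC(C)(c1ccccc1F)[C:8](=[CH2:2])[S@@:7](C)=[O:4]`, C2-C8 is drawn as a double bond, and C2 is a methylene end with two hydrogens, one of them the former H4. C8 bears S7 beside the quaternary carbon. S7 carries a double bond to O4 and is drawn as a stereocentre with its methyl group, and O4 bears no hydrogen. In this class two molecules meet at the saddle point; its barriers here are measured from the separated molecules, at B3LYP-D3(BJ)/def2-SVP, gas phase, on that level's own geometries and harmonic frequencies. A barrier with zero-point energy is the electronic barrier plus the change in the energy that vibrations retain at absolute zero. This step's barrier is 6.1 kcal/mol in electronic energy and 4.7 kcal/mol with zero-point energy: a correction of -1.4 kcal/mol. Four in five corrections among 338 counted steps of this class fall between -1.6 kcal/mol and -0.7 kcal/mol; the median is -1.3 kcal/mol; the step told here lies inside that range. For a further step of the class: its electronic barrier less 1.3 kcal/mol, margin 0.6 kcal/mol: enough in at least four of five counted steps. Checked on this step itself: 4.8 kcal/mol from the rule, 4.7 kcal/mol from the calculation, a distance of 0.1 kcal/mol, inside the margin.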